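Start at the reactant end of the path, before any bond has started to change. The molecule there is a cyclic ketone, and the whole step as drawn is `C[C@H:2]1[CH:8]=[C:3](c2cccc(C#N)c2)[CH2:7][C:4]1=[O:6]>>C/[CH:2]=[CH:8]\[C:3](c1cccc(C#N)c1)=[CH2:7].[C-:4]#[O+:6]`. The step drawn here, read from left to right, is a cheletropic loss of carbon monoxide from a cyclic ketone to a diene.

The ring of this ketone has five members, all of them carbon. Begin the walk around it at the carbonyl carbon C4, which holds O6 by a double bond and is tied into the ring by two single bonds, one to C2 and one to C7. C2 carries a methyl group and one hydrogen, and it is the one stereocentre of the molecule as drawn. C7 is a methylene group, with two hydrogens and no other substituent. Going on from C2, the ring reaches C8, which carries one hydrogen and is doubly bonded to C3. C3 is joined to C7 by a single bond, and C3 carries the substituent of the ring: a phenyl group with a cyano group in the meta position. So the carbonyl carbon has a methyl-bearing carbon on one side and a methylene carbon on the other, and the phenyl group sits on the neighbour of that methylene carbon.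

Two bonds break in this step, C2-C4 and C7-C4, and both of them are bonds to the carbonyl carbon. C4 leaves with O6 as carbon monoxide, `[C-:4]#[O+:6]`, and C4-O6 rises to a triple bond. No new link appears between atoms that were apart at the start. The four remaining ring carbons stay joined as an open chain, running C2, C8, C3, C7, and this chain is the diene `[CH2:7]=[C:3](/[CH:8]=[CH:2]\C)c1cccc(C#N)c1`. C2-C8 rises to a double bond. C3-C7 rises to a double bond. C8-C3 drops to a single bond. In the diene, C2 is the end that bears the methyl group and is no longer a stereocentre, C7 is a bare methylene end, and C3 is an inner carbon that keeps the phenyl group. The path has to carry the ketone all the way over to these two separate molecules.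

How far a bond has come means the share that it has made of its change in Wiberg bond order between the path's two ends; energies are electronic, at B3LYP-D3(BJ)/def2-SVP, in the gas phase, counted from the minimum at the reactant end of the path. 57.5 kcal/mol up to the saddle point, +29.6 kcal/mol from end to end of the path. At the saddle point C2-C4 measures 2.13 Å (bond order 0.38) and C7-C4 measures 2.16 Å (bond order 0.39). The 333 steps of its class, computed alike, have a median of 58% for how far the two breaking bonds have come at the saddle point, and eight of ten lie between 56% and 60%; here it is 60% on the mean: this step lies at the upper edge of that span, within a point of its end. Up to a reaction energy of +28.4 kcal/mol, their median, these steps make up the less uphill half, with saddle points at a median of 57%; the other half at 58%: within a point of each other: in this class the two halves do not part; this step is of the more uphill half. Its class beside two others computed alike, in the order of their median reaction energies; each gives that median and the median of how far the bonds have come at the saddle points: 410 steps of the kind a 1,3-dipolar cycloaddition of a nitrile sulfide to an alkene: -33.6 kcal/mol, 27%; 614 steps of the kind a hetero-Diels-Alder reaction of a diene with a heterodienophile: -15.4 kcal/mol, 43%; this step's own class, 333 steps: +28.4 kcal/mol, 58%. Within 2 points of the median of this step's class: there lie eight of ten or more of its steps, and so much a next step of the class has to allow for. B3LYP-D3(BJ)/def2-SVP puts this step's reaction energy too high: on the same geometries ωB97M-V/def2-TZVP gives +24.9 kcal/mol. At ωB97M-V/def2-TZVP the median reaction energy for this step's class would be about +24 kcal/mol in place of +28.4 kcal/mol. At ωB97M-V/def2-TZVP the median reaction energy for the 1,3-dipolar cycloaddition of a nitrile sulfide to an alkene would be about -44 kcal/mol in place of -33.6 kcal/mol.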